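A: People quote a single barrier for a step like this one; how high is it here, and how much does the number depend on the level of theory?

B: Let us begin with the bonds, which can be read from the reaction as drawn: `CCCc1ccc[n:8]c1.C[C:9](=[O:4])[O:1][OH:7]>>CCCc1ccc[n+:8]([O-:7])c1.C[C:9]([OH:4])=[O:1]`. Two bonds form, N8-O7 and H7-O4, and two break, O7-H7 and O7-O1. O7 leaves O1 and ends on the ring nitrogen N8, which then carries a formal plus charge, with a formal minus charge on O7. H7 leaves O7 and ends on O4. In the drawing, O1-C9 rises to a double bond and C9-O4 drops to a single bond. The propyl chain on the six-membered ring carries no label.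

The step drawn here, read from left to right, is an oxidation of a pyridine at nitrogen to its N-oxide by a peracid.

The saddle point of this step and the minima on both sides were optimised at B3LYP-D3(BJ)/def2-SVP, and each other level is a single point on those structures. Three questions are open. How high does the saddle point stand? How far does that number differ from level to level? And what energy separates the two sides of the reaction?

The setting, unless another is named: electronic energy, B3LYP-D3(BJ)/def2-SVP, the gas phase; a barrier is measured from the separated molecules. Take the barrier now. Keeping the structures of the saddle point and of the minima on both sides as B3LYP-D3(BJ)/def2-SVP gave them, the barrier in electronic energy above the separated molecules in the gas phase is 11.5 kcal/mol at B3LYP-D3(BJ)/def2-SVP, 14.1 kcal/mol at B3LYP/6-31G(d), 11.2 kcal/mol at B3LYP-D3(BJ)/6-31G(d), 12.7 kcal/mol at B3LYP-D3(BJ)/def2-TZVP, 15.0 kcal/mol at PBE0-D3(BJ)/def2-SVP and 18.5 kcal/mol at ωB97X-D/6-311+G(d,p).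

Now the reaction energies. The level of the geometry gives a reaction energy of -26.1 kcal/mol in electronic energy between the separate, relaxed molecules of the two sides at B3LYP-D3(BJ)/def2-SVP in the gas phase. Next comes a reaction energy of -22.7 kcal/mol in electronic energy between the separate, relaxed molecules of the two sides at B3LYP/6-31G(d)//B3LYP-D3(BJ)/def2-SVP in the gas phase. Beside it stands a reaction energy of -23.0 kcal/mol in electronic energy between the separate, relaxed molecules of the two sides at B3LYP-D3(BJ)/6-31G(d)//B3LYP-D3(BJ)/def2-SVP in the gas phase. The calculation then has a reaction energy of -25.4 kcal/mol in electronic energy between the separate, relaxed molecules of the two sides at B3LYP-D3(BJ)/def2-TZVP//B3LYP-D3(BJ)/def2-SVP in the gas phase. Two levels remain, with a reaction energy of -27.9 kcal/mol in electronic energy between the separate, relaxed molecules of the two sides at PBE0-D3(BJ)/def2-SVP//B3LYP-D3(BJ)/def2-SVP in the gas phase and a reaction energy of -26.9 kcal/mol in electronic energy between the separate, relaxed molecules of the two sides at ωB97X-D/6-311+G(d,p)//B3LYP-D3(BJ)/def2-SVP in the gas phase.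

Last, set each barrier against the level that gave the geometry, keeping the same order. For the first of the other levels, in electronic energy in the gas phase, the change from B3LYP-D3(BJ)/def2-SVP to B3LYP/6-31G(d)//B3LYP-D3(BJ)/def2-SVP raises the barrier, counted from the separated molecules, by 2.6 kcal/mol. For the second, in electronic energy in the gas phase, the change from B3LYP-D3(BJ)/def2-SVP to B3LYP-D3(BJ)/6-31G(d)//B3LYP-D3(BJ)/def2-SVP moves the barrier, counted from the separated molecules, by 0.3 kcal/mol, which counts as about the same. For the third, in electronic energy in the gas phase, the change from B3LYP-D3(BJ)/def2-SVP to B3LYP-D3(BJ)/def2-TZVP//B3LYP-D3(BJ)/def2-SVP raises the barrier, counted from the separated molecules, by 1.2 kcal/mol. For the fourth, in electronic energy in the gas phase, the change from B3LYP-D3(BJ)/def2-SVP to PBE0-D3(BJ)/def2-SVP//B3LYP-D3(BJ)/def2-SVP raises the barrier, counted from the separated molecules, by 3.5 kcal/mol. And for the fifth, in electronic energy in the gas phase, the change from B3LYP-D3(BJ)/def2-SVP to ωB97X-D/6-311+G(d,p)//B3LYP-D3(BJ)/def2-SVP raises the barrier, counted from the separated molecules, by 7.0 kcal/mol.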